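Which bonds have to go in `C[O:4][C@@:6]1(COC(F)(F)F)[N:9]=[N:8]1>>C[O:4][C:6]COC(F)(F)F.[N:9]#[N:8]`? C6-N9 and C6-N8 break, two bonds in all, and no new bond is drawn between atoms that were apart. N9-N8 stands double on the left and triple on the right, and C6 keeps O4 and its carbon neighbour. As drawn, from left to right, this step is a loss of dinitrogen from a diazirine to a carbene.

What has to be known now is how high the saddle point between the two ends stands. Is one number enough for that? Which kind of energy is meant, and from which zero is it counted? Barriers are counted from the reactant at its lowest located minimum; unless something else is named they are given in electronic energy, in the gas phase, at ωB97M-V/def2-TZVP//B3LYP-D3(BJ)/def2-SVP. On that footing, the calculation arrives at a barrier in electronic energy above the reactant at its lowest located minimum at ωB97M-V/def2-TZVP//B3LYP-D3(BJ)/def2-SVP in the gas phase that comes to 26.4 kcal/mol.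

What becomes of that number once the nuclei vibrate? Zero-point energy is the vibrational energy that a molecule retains even in its lowest vibrational state. With that term counted, the climb stands at a barrier in electronic energy with zero-point energy above the reactant at its lowest located minimum at ωB97M-V/def2-TZVP//B3LYP-D3(BJ)/def2-SVP in the gas phase that comes to 24.5 kcal/mol. And expressed as a shift? Going from electronic energy to electronic energy with zero-point energy at B3LYP-D3(BJ)/def2-SVP in the gas phase lowers the barrier, counted from the reactant at its lowest located minimum, by 1.9 kcal/mol.

Enthalpy is the next kind to ask for, and it brings a barrier in enthalpy above the reactant at its lowest located minimum at ωB97M-V/def2-TZVP//B3LYP-D3(BJ)/def2-SVP in the gas phase that comes to 24.5 kcal/mol. Free energy comes after it, where the harmonic treatment has a barrier in free energy (harmonic, 1 atm) above the reactant at its lowest located minimum at ωB97M-V/def2-TZVP//B3LYP-D3(BJ)/def2-SVP in the gas phase that comes to 25.3 kcal/mol. What do the low modes do to that figure? Treated after Grimme, they give a barrier in free energy (low modes after Grimme, 1 atm) above the reactant at its lowest located minimum at ωB97M-V/def2-TZVP//B3LYP-D3(BJ)/def2-SVP in the gas phase that comes to 24.8 kcal/mol. And the standard state? With that changed, the harmonic treatment shows a barrier in free energy (harmonic, 1 M) above the reactant at its lowest located minimum at ωB97M-V/def2-TZVP//B3LYP-D3(BJ)/def2-SVP in the gas phase that comes to 25.3 kcal/mol. The treatment of low modes then shows a barrier in free energy (low modes after Grimme, 1 M) above the reactant at its lowest located minimum at ωB97M-V/def2-TZVP//B3LYP-D3(BJ)/def2-SVP in the gas phase that comes to 24.8 kcal/mol.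

One question remains: from where is the count made? One molecule stands on the left, so the zero is a minimum of that molecule. The path itself opens at a minimum of its own, and the count from there gives a barrier in electronic energy above the minimum at the reactant end of the path at ωB97M-V/def2-TZVP//B3LYP-D3(BJ)/def2-SVP in the gas phase that comes to 25.7 kcal/mol.

Where does the step lead? The calculation shows a -0.2 kcal/mol reaction energy in electronic energy between the minima at the two ends of the path at B3LYP-D3(BJ)/def2-SVP in the gas phase. It also shows a -4.2 kcal/mol reaction energy in electronic energy between the minima at the two ends of the path at ωB97M-V/def2-TZVP//B3LYP-D3(BJ)/def2-SVP in the gas phase.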